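The question is what step connects the two sides of `COC(OC)c1cc[n:6][c:9]([N:2]=[N+:7]=[N-:1])c1>>COC(OC)c1cc[n:6]2[c:9](c1)[n:2][n:7][n:1]2`, and how high its barrier is.

C9 is a carbon of a six-membered ring, and it carries the azide group through N2. Its ring neighbour N6 is the one nitrogen of that ring, and it bears no substituent. The azide chain therefore starts on the carbon directly beside that nitrogen and runs from N2 through the central N7 to the terminal N1. As drawn, N7 bears a formal positive charge and N1 a formal negative one. The other ring neighbour of C9 is a carbon with a hydrogen on it, and the ring atom after that carries the dimethoxymethyl group, opposite N6 across the ring. That group is attached to none of the reacting atoms, and it appears unchanged in the product.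

Now the product. Follow the atoms from N6 to C9, N2, N7, N1 and back to N6. Those five atoms make up a ring in the product, a tetrazole with four nitrogens and one carbon, and it shares N6 and C9 with the six-membered ring. The step is thus an intramolecular ring closure, in which the terminal nitrogen of the azide bonds to the ring nitrogen. N6-N1 forms, and it is the one new bond. Nothing breaks, no hydrogen moves and no atom leaves, so reactant and product are isomers. C9-N2, a single bond as drawn in the reactant, gains double-bond character. The formal charges on N7 and N1 are absent from the product as drawn, and N6, with two neighbours in the reactant, has three in the product. What the structures leave open is the height of the barrier to this closure.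

No structure was relaxed in a solvent: each number there rests on single points at the gas-phase geometries and is set against the gas phase; energies are electronic, at B3LYP-D3(BJ)/def2-SVP, the barrier counted from the minimum at the reactant end of the path; 0.5 kcal/mol or less counts as about the same. For this ring closure the calculation finds a barrier of 20.4 kcal/mol in the gas phase. In the conductor-like model acetonitrile lowers the barrier by 1.3 kcal/mol and toluene lowers it by 0.7 kcal/mol. In SMD acetonitrile lowers the barrier by 2.1 kcal/mol and toluene lowers it by 1.3 kcal/mol. For acetonitrile SMD leaves the barrier 0.8 kcal/mol below the conductor-like model's, the larger of the two gaps between the models. N1 ends the azide chain in the reactant and is a member of the tetrazole ring in the product. By charge is meant the IAO charge. The labelled atoms are the ring nitrogen N6, the ring carbon C9 and the azide nitrogens N2, N7 and N1; at them N6-N1 forms, and the bond orders of C9-N2 and N7-N1 change. Signs aside, the labelled atoms bear 0.37 e less charge at the transition state than at the reactant end of the path. Take 100 steps computed alike whose labelled atoms bear over 0.10 e less charge, signs aside, at the transition state: acetonitrile in the conductor-like model lowers the barrier in 31 of them, leaves it about the same in 36 and raises it in 33; this step is among the 31 with the lower barrier; in SMD acetonitrile lowers this step's barrier.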